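As drawn, the reacting atoms of `N#Cc1ccc(-c2cc[n:6][c:5]([N:3]=[N+:1]=[N-:8])c2)cc1` lie at one edge of a pyridine ring. An azide group is attached through N3 to the ring carbon C5, and the ring nitrogen N6 is the direct neighbour of C5. N6 carries no substituent. The azide chain runs from N3 through N1 to N8, with a formal positive charge on the central N1 and a formal negative charge on the terminal N8. On its other side, C5 is bonded to a ring carbon that bears hydrogen. The next ring carbon along, para to N6, bears a phenyl ring, and this phenyl ring has a cyano group at its own para position. Neither the phenyl ring nor the cyano group is attached to a reacting atom.

The reaction takes place within the one molecule. The terminal nitrogen N8 joins the ring nitrogen N6, and N6-N8 forms as a new bond. In the same step, C5-N3 gains double-bond character and N1-N8 loses double-bond character. The drawn structures show no bond that breaks.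

The product is `N#Cc1ccc(-c2cc[n:6]3[n:8][n:1][n:3][c:5]3c2)cc1`. It has a five-membered tetrazole ring of four nitrogen atoms and one carbon atom, fused to a six-membered ring. The two rings share C5 and N6, and N6 now has three ring bonds. The drawn product carries no formal charges. The phenyl ring stays on the same carbon of the six-membered ring, one ring carbon away from C5, and the cyano group stays at the para position of the phenyl ring.

A card of this reaction's class is counted over 57 reactions that we have computed ourselves, each with a path that joins its two ends; each is, as drawn, an azide-tetrazole ring closure; all of them start from a 2-azidopyridine with a group at position 4. At ωB97M-V/def2-TZVP//B3LYP-D3(BJ)/def2-SVP in the gas phase, all energies are electronic; a barrier counts from the minimum at the reactant end of the path. From 19.7 kcal/mol to 20.4 kcal/mol run the middle eight tenths of the card's barriers; the median of all is 20.1 kcal/mol. With each member left out in turn, the median of the others misses its barrier by 0.2 kcal/mol on the mean and comes within two kcal/mol for 100% of them. For this reaction the estimate, the median of the other members, is 20.1 kcal/mol. The barrier from the calculation itself is 20.4 kcal/mol. That lies at the upper edge of the span of the card's middle eight tenths. The estimate missed by 0.3 kcal/mol, too low; that is about as large as the card's mean error of 0.2 kcal/mol. At the saddle point, for N6-N8 eight of ten of the card's reactions have 1.97 Å to 1.99 Å, the card estimates 1.98 Å, and the calculation gives 1.97 Å. By how far its bonds have changed, this is an early transition state.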